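`C[Si](C)(C)[C:5](=[CH2:6])[CH-:7][N+:3](C)=[CH2:9]>>C[Si](C)(C)[C:5]1=[CH:7][N:3](C)[CH2:9][CH2:6]1`

`CC(C)(C)O[C:5](=[CH2:6])[CH-:7][N+:3](C)=[CH2:9]>>CC(C)(C)O[C:5]1=[CH:7][N:3](C)[CH2:9][CH2:6]1`

As drawn, from left to right, either reaction is a 1,5-electrocyclisation of a C-vinyl azomethine ylide.

The single change between the two structures is the group on C5: a trimethylsilyl group, bonded through silicon, in the trimethylsilyl member, and a tert-butoxy group, bonded through oxygen, in the tert-butoxy member. The rest of the two reactants is drawn alike. Each reactant is an open chain running C6, C5, C7, N3, C9, with a methylene at either end: C6 is doubly bonded to C5, C9 is doubly bonded to N3, and a methyl group stands on N3. C7 carries one hydrogen and a formal negative charge, N3 a formal positive charge. In both reactions one bond forms, C9-C6, between the two methylene ends, and no bond breaks as drawn. C5-C6 drops to a single bond, N3-C9 drops to a single bond, and C7-C5 rises to a double bond. The varied group stands on C5, which gains and loses no bond as drawn and is bonded directly to C6, one end of the new bond. Each product is a neutral five-membered ring of C5, C7, N3, C9 and C6, with the methyl group on N3 and the varied group on C5, at one end of the ring's double bond.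

Every barrier below is computed at B3LYP-D3(BJ)/def2-SVP in the gas phase; for either member a barrier is the height above the reactant at its lowest located minimum; two barriers that lie 1.0 kcal/mol or less apart count as too close to call; the geometries come from B3LYP-D3(BJ)/def2-SVP for both kinds of energy, the harmonic frequencies from the same level; the zero-point-corrected energy is the electronic energy plus the zero-point energy of the harmonic vibrations.

In electronic energy the barrier is 8.2 kcal/mol for the trimethylsilyl member and 10.1 kcal/mol for the tert-butoxy member; the gap is 1.9 kcal/mol, and the lower barrier is the trimethylsilyl member's.

In the zero-point-corrected energy one finds a barrier of 7.9 kcal/mol for the trimethylsilyl member and of 9.8 kcal/mol for the tert-butoxy member; the gap is 1.9 kcal/mol, and the lower barrier is the trimethylsilyl member's.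

With the change of the kind of energy the trimethylsilyl member's barrier moves by -0.3 kcal/mol and the tert-butoxy member's by -0.3 kcal/mol: taken as the tert-butoxy member's barrier less the trimethylsilyl member's, the gap is +1.9 kcal/mol before the change and after, the same to the tenth.

Across 141 counted pairs of 99 reactions in this class, a single barrier moves by a median of 0.2 kcal/mol, the gap of a pair by a median of 0.1 kcal/mol, signs left aside; eight of ten gaps stay within 0.3 kcal/mol; the order that is called in electronic energy, in 72 pairs, stands in the zero-point-corrected energy in 71, is turned round in none and is too close to call in 1; the count takes in this pair too.

Turning to a further pair of the class, carry the gap over from electronic energy to the zero-point-corrected energy unchanged and allow 0.3 kcal/mol, which covers eight cases of ten; the barriers themselves move at least twice as far: 0.2 kcal/mol in the median against 0.1 kcal/mol; these numbers leave aside how near the harmonic treatment comes to the truth.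

For this pair the gap's move is 0.0 kcal/mol: within the 0.3 kcal/mol that covers eight cases of ten; and the order stands: the lower barrier is the trimethylsilyl member's in electronic energy and in the zero-point-corrected energy.

How often such an estimate holds was counted on some computed cases of the class; for further cases it may hold less often.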